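`CO[C:4](CCCC/[CH:8]=[CH:7]/[CH:6]=[CH2:9])=[CH2:3]`

C4 carries a methoxy group and a chain of four methylene carbons, and it is double-bonded to the terminal carbon C3. The chain ends at C8, which is double-bonded to C7. C7 is joined to C6, and C6 is double-bonded to the terminal carbon C9. The step as drawn is `CO[C:4](CCCC/[CH:8]=[CH:7]/[CH:6]=[CH2:9])=[CH2:3]>>CO[C@:4]12CCCC[C@@H:8]1[CH:7]=[CH:6][CH2:9][CH2:3]2`.

Which bonds change? Two bonds form, C9-C3 and C8-C4. C6-C7 rises to a double bond. C9-C6, C7-C8 and C3-C4 each drop to a single bond. The drawn product holds two fused six-membered rings. The transition state of this path is trans.

As drawn, from left to right, this step is an intramolecular Diels-Alder reaction.

What should these structures do? The forecaster reasoned that the methoxy group would enrich the dienophile while the diene would carry no acceptor. It expected a barrier like that of unactivated partners, with the tether giving slight help. The forecaster argued that the tether would favour early closure of C8-C4. It judged that the two groups on C4 would slow that closure, and that C3 would reach out to C9 more readily; C9-C3 should therefore change before C8-C4. The forecaster concluded that the transition state would lie midway along the path. The forecaster pictured a single smooth passage with no intermediate on the way.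

What follows is electronic energy at B3LYP-D3(BJ)/def2-SVP in the gas phase, with each barrier counted from the minimum at the reactant end of the path, wherever nothing else is named. Bond orders are Wiberg bond orders in the IAO basis and charges are IAO charges. Take the bonds C9-C3 and C8-C4: at 2% of the stretch of the path in which the bonds change, the electronic energy at B3LYP-D3(BJ)/def2-SVP in the gas phase is 10.4 kcal/mol above the minimum at the reactant end of the path, with C9-C3 at 2.62 Å (bond order 0.06), C8-C4 at 2.70 Å (0.05).

Where does the transition state lie? 42% of the stretch of the path in which the bonds change lies before the transition state. The blind forecast that the transition state would be central does not hold: early or late is judged here by the bond orders: on average the two forming bonds have come 36% of their way at the transition state (early under 40%, late over 60%), which makes it early; the place on the way, in per cent of the stretch, is a second measure.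

How high is the transition state? The calculation gives a barrier that comes to 27.5 kcal/mol in electronic energy above the minimum at the reactant end of the path at ωB97M-V/def2-TZVP//B3LYP-D3(BJ)/def2-SVP in the gas phase. Beside it stands a barrier that comes to 21.8 kcal/mol in electronic energy above the minimum at the reactant end of the path at B3LYP-D3(BJ)/def2-SVP in the gas phase. The blind forecast of 28.0 kcal/mol for the barrier in electronic energy above the minimum at the reactant end of the path at B3LYP-D3(BJ)/def2-SVP in the gas phase lies 6.2 kcal/mol over the calculated value.

Do C9-C3 and C8-C4 change together or one after the other? C9-C3 reaches half of its change at 47% of the stretch of the path in which the bonds change, and C8-C4 reaches half of its change at 55% of that stretch. The blind forecast that C9-C3 would change before C8-C4 along the path has the numbers leaning in its favour: they put C9-C3 ahead, though not by enough on every measure for a firm call.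

As for the form of the path, the forecast that the path would run in one stage holds: the path runs in one stage.

Now C9-C3 and C8-C4 once more: at 97% of the stretch of the path in which the bonds change, the electronic energy at B3LYP-D3(BJ)/def2-SVP in the gas phase is 18.9 kcal/mol below the minimum at the reactant end of the path, with C9-C3 at 1.61 Å (bond order 0.97), C8-C4 at 1.79 Å (0.85).

The point at 97% of that stretch is not the path's end: its energy stands 13.9 kcal/mol above the minimum at the product end of the path. The step has a -32.8 kcal/mol reaction energy in electronic energy between the minima at the two ends of the path at B3LYP-D3(BJ)/def2-SVP in the gas phase.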